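Student: How high is the barrier for `CC[N+:3](=[CH2:7])[O-:2].C/[CH:9]=[CH:5]/C>>CC[N:3]1[CH2:7][C@@H:9](C)[C@H:5](C)[O:2]1`, and what does its transition state look like?

Tutor: The forecaster thought of orbitals as soon as it saw these structures: the occupied orbital of the nitrone should meet the empty orbital of the alkene. As drawn, from left to right, this step is a 1,3-dipolar cycloaddition of a nitrone to an alkene. Partner A is `[CH2:7]=[N+:3]([O-:2])CC`, which bears O2, N3 and C7, and partner B is `C/[CH:9]=[CH:5]/C`, which bears C5 and C9.

Let us read the drawing slowly. Partner A carries an ethyl group on N3, and C7 is its methylene end, double-bonded to N3. O2 bears the negative formal charge and N3 the positive one. Partner B has C5 and C9 joined by a double bond, with one methyl group on each carbon, the two methyl groups drawn trans. On the right of the arrow, O2, N3, C7, C9 and C5 make a five-membered ring. Two bonds form, C7-C9 and O2-C5. C7-N3 drops to a single bond, and C9-C5 drops to a single bond as well.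

Now back to the forecast. The forecaster reasoned that an alkene with a methyl group on each carbon should be a poor acceptor, and that this should push the barrier up. The forecaster judged the height of the barrier from that.

For the geometry, the forecaster reasoned that the two new bonds should differ. It mistook the carbon end of the nitrone for the stronger nucleophile, which in a nitrone is the oxygen, and argued that C7-C9 should be the shorter of the two at the transition state. It reasoned that O2-C5 should be longer because, on that mistaken premise, the oxygen end should be less nucleophilic, and because it wrongly took the finished carbon-oxygen bond to be weaker and longer, when such a bond is in fact shorter than a carbon-carbon single bond. The forecaster expected no electronic bias from an alkene with a methyl group on each carbon, and it reasoned that any difference should come only from the two ends of the nitrone. It guessed a length for each of the two bonds. The forecaster judged the transition state to be early because the ring-forming step should release energy and both bonds should still be some way from their final lengths.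

Now for the calculation, beginning with the geometry. Take the carbon end of the nitrone: the ring ends up with a C7-C9 distance of 1.54 Å at the product end of the path, and the optimised saddle point has a C7-C9 distance of 2.18 Å at the transition state. The forecast of 2.20 Å for C7-C9 is 0.02 Å longer than the calculated value and counts as a hit. At the oxygen end, the ring ends up with an O2-C5 distance of 1.44 Å at the product end of the path, and the saddle point has an O2-C5 distance of 2.16 Å at the transition state. The forecast of 2.30 Å for O2-C5 is 0.14 Å longer than the calculated value and counts as a hit.

Lengths are one gauge of the reaction's progress. For a second gauge we turn to bond orders, and by bond order is meant the Wiberg bond order in the IAO basis, by charge the IAO charge, at B3LYP-D3(BJ)/def2-SVP. At the saddle point the calculation has a bond order of 0.39 for C7-C9 at the transition state and a bond order of 0.32 for O2-C5. The bonds of the old framework stand at a bond order of 1.37 for C7-N3, a bond order of 1.50 for C9-C5 and a bond order of 1.21 for N3-O2. Counted as progress, C7-C9 has covered 40% of the way to its product bond order, and O2-C5 has covered 35% of the way to its product bond order. The two forming bonds have made 37% of their change in bond order on average, with a synchronicity of 0.93 at the transition state.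

So where on the path does the transition state stand? The blind forecast that the transition state would be early holds: the transition state is early. The path itself is simple to describe: the path has a single stage.

Energies are the remaining question. Unless the sentence names something else, read every energy as electronic energy at ωB97M-V/def2-TZVP on geometries from B3LYP-D3(BJ)/def2-SVP in the gas phase and every barrier as measured from the separated molecules. Over the whole step the calculation has a reaction energy of -35.7 kcal/mol in electronic energy between the separate, relaxed molecules of the two sides at ωB97M-V/def2-TZVP//B3LYP-D3(BJ)/def2-SVP in the gas phase.

To see what the climb is made of, pull the two partners apart at the saddle point. The 16.1 kcal/mol of electronic energy to distort partner A, the 10.3 kcal/mol of electronic energy to distort partner B and the electronic interaction energy of -15.1 kcal/mol between them add up to the barrier of 11.3 kcal/mol in electronic energy above the separated molecules at B3LYP-D3(BJ)/def2-SVP in the gas phase. Of the two partners, the electronic distortion energy of partner A at B3LYP-D3(BJ)/def2-SVP in the gas phase, 16.1 kcal/mol, is larger than that of partner B, 10.3 kcal/mol.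

A surrounding medium can be put in as well. Going from the gas phase to the SMD (solvation model based on density) continuum model of toluene at B3LYP-D3(BJ)/def2-SVP, in electronic energy, raises the barrier, counted from the separated molecules, by 1.6 kcal/mol. Likewise, going from the gas phase to the SMD (solvation model based on density) continuum model of acetonitrile at B3LYP-D3(BJ)/def2-SVP, in electronic energy, raises the barrier, counted from the separated molecules, by 2.2 kcal/mol.

The height itself is the last question. The barrier in electronic energy above the separated molecules in the gas phase, always with the saddle point and the minima on both sides as optimised at B3LYP-D3(BJ)/def2-SVP, comes to 11.3 kcal/mol at B3LYP-D3(BJ)/def2-SVP, 16.0 kcal/mol at B3LYP-D3(BJ)/def2-TZVP, 12.9 kcal/mol at M06-2X/6-31G(d), 17.4 kcal/mol at M06-2X/def2-TZVP and 16.6 kcal/mol at ωB97M-V/def2-TZVP. The blind forecast of 17.0 kcal/mol for the barrier in electronic energy above the separated molecules at ωB97M-V/def2-TZVP//B3LYP-D3(BJ)/def2-SVP in the gas phase lies 0.4 kcal/mol over the calculated value and counts as a hit.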